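The question is how high the barrier of the step `C[S@:4](=[O:8])[S:1][CH2:6]c1ccc(C(F)(F)F)cc1>>C[S:4][OH:8].FC(F)(F)c1ccc([CH:6]=[S:1])cc1` stands, and how that number depends on the level of theory. S4 bears a methyl group, the doubly bonded O8 and S1. S1 is bonded to C6, a benzylic carbon that bears H6 and an aryl ring with a trifluoromethyl group in the para position.

The step drawn here, read from left to right, is a syn elimination of a thiosulfinate over five centres, giving a thiocarbonyl compound and a sulfenic acid. The H6-O8 bond forms, while the H6-C6 and S1-S4 bonds break. C6-S1 rises to a double bond and S4-O8 drops to a single bond. At the transition state the reacting atoms form a ring of five atoms.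

The forecaster reasoned that the long sulfur bonds would let O8 reach H6 comfortably. The forecaster thought that conjugation with the aryl ring would help at C6. It reasoned that the trifluoromethyl group would make H6 somewhat more acidic. It judged that the sulfur-sulfur bond would break easily. The forecaster concluded that these features should bring the barrier down.

The forecaster reasoned that the step would trade a sulfur-sulfur bond and a carbon-hydrogen bond for an oxygen-hydrogen bond and a weak carbon-sulfur pi bond. It argued that the thiocarbonyl product would be a high-energy species even with conjugation. The forecaster expected an uphill step, with aryl conjugation keeping it from being worse.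

Now to the height of the saddle point. Energies are given in electronic energy at ωB97M-V/def2-TZVP//B3LYP-D3(BJ)/def2-SVP in the gas phase, unless something else is named, and a barrier is counted from the reactant at its lowest located minimum. The step has to cross a 25.4 kcal/mol barrier in electronic energy above the reactant at its lowest located minimum at ωB97M-V/def2-TZVP//B3LYP-D3(BJ)/def2-SVP in the gas phase. The blind forecast of 27.0 kcal/mol for the barrier in electronic energy above the reactant at its lowest located minimum at ωB97M-V/def2-TZVP//B3LYP-D3(BJ)/def2-SVP in the gas phase was 1.6 kcal/mol too high, which counts as a hit.

The same structures can be taken to other levels. Keeping the structures of the saddle point and of the minima on both sides as B3LYP-D3(BJ)/def2-SVP gave them, the barrier in electronic energy above the reactant at its lowest located minimum in the gas phase is 14.9 kcal/mol at B3LYP-D3(BJ)/def2-SVP, 19.3 kcal/mol at M06-2X/6-311+G(d,p), 18.3 kcal/mol at ωB97X-D/def2-SVP, 25.9 kcal/mol at ωB97X-D/def2-TZVP and 25.4 kcal/mol at ωB97M-V/def2-TZVP. Starting from the level of the geometry, in electronic energy in the gas phase, the change from B3LYP-D3(BJ)/def2-SVP to M06-2X/6-311+G(d,p)//B3LYP-D3(BJ)/def2-SVP raises the barrier, counted from the reactant at its lowest located minimum, by 4.4 kcal/mol. Along the same line, in electronic energy in the gas phase, the change from B3LYP-D3(BJ)/def2-SVP to ωB97X-D/def2-SVP//B3LYP-D3(BJ)/def2-SVP raises the barrier, counted from the reactant at its lowest located minimum, by 3.4 kcal/mol. Likewise, in electronic energy in the gas phase, the change from B3LYP-D3(BJ)/def2-SVP to ωB97X-D/def2-TZVP//B3LYP-D3(BJ)/def2-SVP raises the barrier, counted from the reactant at its lowest located minimum, by 11.0 kcal/mol.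

That leaves where the step leads. The path ends with a reaction energy of 14.8 kcal/mol in electronic energy between the minima at the two ends of the path at ωB97M-V/def2-TZVP//B3LYP-D3(BJ)/def2-SVP in the gas phase. A second figure is a reaction energy of 3.7 kcal/mol in electronic energy between the minima at the two ends of the path at B3LYP-D3(BJ)/def2-SVP in the gas phase. The separated molecules show a reaction energy of 19.9 kcal/mol in electronic energy between the separate, relaxed molecules of the two sides at ωB97M-V/def2-TZVP//B3LYP-D3(BJ)/def2-SVP in the gas phase. The blind forecast of 12.0 kcal/mol for the reaction energy in electronic energy between the separate, relaxed molecules of the two sides at ωB97M-V/def2-TZVP//B3LYP-D3(BJ)/def2-SVP in the gas phase was 7.9 kcal/mol too low.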